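`COC[C@H:9]([O:1][CH:3]=[CH2:5])[CH:8]=[CH2:4]>>COC/[CH:9]=[CH:8]/[CH2:4][CH2:5][CH:3]=[O:1]`

`C[Si](C)(C)O[C@H:9]([O:1][CH:3]=[CH2:5])[CH:8]=[CH2:4]>>C[Si](C)(C)O/[CH:9]=[CH:8]/[CH2:4][CH2:5][CH:3]=[O:1]`

Taken from left to right as drawn, the one reaction is a Claisen-type [3,3]-sigmatropic rearrangement of an allyl vinyl or allyl aryl ether, sulfide or amine and so is the other.

One group separates the two drawings: the methoxymethyl member has a methoxymethyl group on C9, and the trimethylsiloxy member has a trimethylsiloxy group there. On the left-hand side of each reaction stands an open-chain ether. O1 joins C9 to a vinyl unit made of C3 and C5, and C9 also bears a second vinyl unit, made of C8 and C4. On the right-hand side stands an open-chain aldehyde whose chain runs C3, C5, C4, C8, C9, with O1 as the carbonyl oxygen on C3. The right-hand side has a bond that the left-hand side lacks: C5-C4 forms. The left-hand side has one that is gone: O1-C9 breaks. C3-O1 rises to a double bond, and so does C9-C8. C5-C3 drops to a single bond, and so does C8-C4. The changed group sits directly on one of the atoms whose bonds change. On the left-hand side it is on C9, the stereocentre that holds O1 and C8. On the right-hand side it is on C9 as well, an alkene carbon there. The methoxymethyl group is tied to C9 through its methylene carbon, the trimethylsiloxy group through its oxygen.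

The reaction energies compared are electronic ones, for the gas phase; structures are not part of the comparison: reactants and products are those optimised at B3LYP-D3(BJ)/def2-SVP for both levels; which member has the lower, that is the more negative, reaction energy is said only for differences above 1.0 kcal/mol; right-hand side less left-hand side, taken between the reactant and the product, each at its lowest located minimum: that is either member's reaction energy.

At M06-2X/def2-TZVP the reaction energy of the methoxymethyl member is -14.9 kcal/mol and that of the trimethylsiloxy member -13.0 kcal/mol; the methoxymethyl member's reaction energy is the lower of the two, by 1.9 kcal/mol.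

At ωB97M-V/def2-TZVP, -17.1 kcal/mol is computed as the reaction energy of the methoxymethyl member, -15.1 kcal/mol as that of the trimethylsiloxy member; the difference comes to 2.0 kcal/mol, and the lower value belongs to the methoxymethyl member.

On paper, the trimethylsiloxy member's reaction forwards and the methoxymethyl member's backwards add up to an exchange, whose energy is the trimethylsiloxy member's reaction energy less the methoxymethyl member's.

Putting ωB97M-V/def2-TZVP in place of M06-2X/def2-TZVP shifts the methoxymethyl member's reaction energy by -2.2 kcal/mol and the trimethylsiloxy member's by -2.1 kcal/mol; the difference was +1.9 kcal/mol and becomes +2.0 kcal/mol: a change of 0.1 kcal/mol.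

Within the class (1,459 counted pairs from 1,490 reactions), a pair's difference changes by a median of 0.3 kcal/mol, against 2.6 kcal/mol for a reaction energy alone, both as sizes; in eight pairs out of ten the change is 0.5 kcal/mol or less; a lower member can be named at M06-2X/def2-TZVP in 1,037 pairs: at ωB97M-V/def2-TZVP the same member is lower in 982, the other in none, and the call is too close in 55; this pair was itself counted.

If the pair is a new one of this class, take the difference at ωB97M-V/def2-TZVP to be its value at M06-2X/def2-TZVP: within 0.5 kcal/mol of that value eight times out of ten; in 982 of the 1,037 ranked pairs the lower member stays the same; one reaction energy alone shifts by 2.6 kcal/mol in the median, at least double the 0.3 kcal/mol of a difference; what is measured is the change of level, not the error of either level.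

For this pair the rule is off by 0.1 kcal/mol, a miss within the 0.5 kcal/mol that covers eight pairs in ten; the ranking is the same both times: the methoxymethyl member lies lower at M06-2X/def2-TZVP and at ωB97M-V/def2-TZVP.

How often such an estimate holds was counted on some computed cases of the class; for further cases it may hold less often.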